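In the step as drawn, `C[CH:4]=[O:9].N[CH:2]=[CH2:6]>>C[CH:4]1[O:9][CH2:6][CH:2]1N`, a methyl group sits on the carbonyl carbon C4 of the aldehyde, and an amino group sits on C2, the inner carbon of the vinyl unit of the amine; the other vinyl carbon, C6, is a methylene end with no substituent, and O9 is bonded to C4 alone. This step is classed by the bonds that change in it: a carbon-carbon bond forms, a carbon-oxygen bond forms, a carbon-carbon double bond becomes a single bond and a carbon-oxygen double bond becomes a single bond; the other members are steps that start from two molecules, taken from a public data set and computed anew, that share this pattern. For the class it counts which bonds change and which of them share an atom, nothing else in the molecules; no member has more than 10 non-hydrogen atoms. The two reactants are the aldehyde `C[CH:4]=[O:9]` and the vinylamine `[CH2:6]=[CH:2]N`, and each brings one double bond to the step. C4-C2 forms between the carbonyl carbon and the amino-bearing carbon. O9-C6 forms between the carbonyl oxygen and the methylene end. C2-C6 drops to a single bond, and C4-O9 drops to a single bond. At the saddle point the reacting atoms C4, O9, C6 and C2 form a ring of four atoms. The product `C[CH:4]1[O:9][CH2:6][CH:2]1N` contains a new four-membered ring of three carbons and one oxygen, in which the methyl-bearing C4 and the amino-bearing C2 are neighbours, C6 is a methylene carbon, and O9 is an ether oxygen bonded to C4 and C6. Measured from the separated molecules, the two barriers share one level, B3LYP-D3(BJ)/def2-SVP in the gas phase, which also gave geometries and harmonic frequencies; in this class two molecules meet at the saddle point. The energy that vibrations keep at absolute zero, the zero-point energy, differs between starting point and saddle point: that difference is added to the electronic barrier. This step's barrier: 64.9 kcal/mol in electronic energy, 66.0 kcal/mol with zero-point energy; the correction is +1.1 kcal/mol. 181 of this class's steps give a median correction of +1.0 kcal/mol; their middle four fifths span +0.1 kcal/mol to +2.0 kcal/mol; the step told here lies inside that range. With only the electronic barrier of a further step in hand: add 1.0 kcal/mol, keep 1.0 kcal/mol as margin; at least four of five counted steps lay inside. Applied here the rule yields 65.9 kcal/mol, the calculation 66.0 kcal/mol; that leaves 0.1 kcal/mol, which is inside the margin.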